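A forecaster working blind could see the structures of this step, the list of bonds that change, the level and the medium, and it could see no number of the calculation. The step as drawn is `C[C:9](/[CH:4]=[C:2](\C)N)=[C:5](/N)O>>C[C:9]1=[CH:4][C:2](C)(N)[C:5]1(N)O`. The open chain runs through C5, C9, C4 and C2, with double bonds drawn at C5-C9 and C2-C4. C5 bears an amino group and a hydroxyl group, C2 bears an amino group and a methyl group, and C9 bears a methyl group. The bond C5-C2 forms and a four-membered ring closes. C5-C9 drops to a single bond, C2-C4 drops to a single bond, and C9-C4 rises to a double bond.

The forecaster reasoned that the closure would trade two conjugated double bonds for one double bond and one new single bond inside a small ring, and that the open chain would lie below the ring. It expected the lone pairs of the amino groups and the hydroxyl group to stabilise the open chain, and it thought that this conjugation would vanish once both termini became saturated. The forecaster concluded that the barrier from the open chain would exceed that of the parent diene closure. The forecaster expected a late transition state because the step should be strongly uphill. It pictured the termini as pyramidalised and the conrotatory twist as largely complete. It also pictured the C5-C2 distance as already short for a forming bond.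

For the numbers that follow, energies are given in electronic energy at ωB97M-V/def2-TZVP//B3LYP-D3(BJ)/def2-SVP in the gas phase, unless something else is named, and a barrier is counted from the minimum at the reactant end of the path. The energy balance of the closure comes first, with a reaction energy of 10.2 kcal/mol in electronic energy between the minima at the two ends of the path at ωB97M-V/def2-TZVP//B3LYP-D3(BJ)/def2-SVP in the gas phase. The calculation then gives a barrier of 38.8 kcal/mol in electronic energy above the minimum at the reactant end of the path at ωB97M-V/def2-TZVP//B3LYP-D3(BJ)/def2-SVP in the gas phase. The blind forecast of 38.0 kcal/mol for the barrier in electronic energy above the minimum at the reactant end of the path at ωB97M-V/def2-TZVP//B3LYP-D3(BJ)/def2-SVP in the gas phase was 0.8 kcal/mol too low, which counts as a hit.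

The optimised saddle-point geometry has C5-C2 measuring 2.18 Å at the transition state. The forecast of 2.15 Å for C5-C2 was 0.03 Å too short, which counts as a hit. The ring closes with C5-C2 measuring 1.61 Å at the product end of the path. Along the path the bonds change in one stage.

For the electronic picture, by bond order is meant the Wiberg bond order in the IAO basis, by charge the IAO charge, at B3LYP-D3(BJ)/def2-SVP. One terminus of the new bond carries a charge of 0.27 e on C5 at the reactant end of the path and a charge of 0.26 e on C5 at the transition state. The other terminus carries a charge of 0.11 e on C2 at the reactant end of the path and a charge of 0.10 e on C2 at the transition state. The new bond itself has a bond order of 0.39 for C5-C2. The three bonds of the carbon chain carry a bond order of 1.23 for C5-C9, a bond order of 1.53 for C9-C4 and a bond order of 1.25 for C2-C4. C5-C2 stands at 42% of its change in bond order. The blind forecast that the transition state would be late does not hold: the transition state is central.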